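`CC(C)[S@:3](=O)[O:7][CH2:5][CH:1]=[CH2:4]`

C4-S3 and C5-O7 are the two bonds to look at in `CC(C)[S@:3](=O)[O:7][CH2:5][CH:1]=[CH2:4]>>CC(C)[S@@:3](=O)([CH2:4][CH:1]=[CH2:5])=[O:7]`. The step drawn here, read from left to right, is a [2,3] rearrangement of an allyl sulfinate to an allyl sulfone. In the reactant, S3 carries an isopropyl group, one doubly bonded oxygen and the singly bonded O7. O7 ties the sulfur to the allyl chain through C5, a methylene carbon. C5 is bonded to C1, a carbon with one hydrogen, and C1 is double-bonded to C4, the methylene end of the chain. In the step, C4-S3 forms and C5-O7 breaks. O7-S3 rises to a double bond, which gives the sulfone two doubly bonded oxygens on S3. C4-C1 drops to a single bond and C1-C5 rises to a double bond. C5 is now the methylene end of the chain, and C4 is the carbon on sulfur. The structures are the gas-phase ones throughout, and a solvent model is laid on them in single-point calculations; barriers are heights above the reactant at its lowest located minimum; one level serves throughout, B3LYP-D3(BJ)/def2-SVP, and the energies are electronic. This step's barrier is 34.9 kcal/mol in the gas phase and 32.0 kcal/mol in a conductor-like polarizable continuum model of acetonitrile; the shift with the change of medium is -2.9 kcal/mol. In the class as counted, 96 steps, the shifts centre on a median of -3.2 kcal/mol, with eight of ten inside -4.4 kcal/mol to -2.5 kcal/mol; this step, itself counted, lies within that span. Turning to a further step of this class, its barrier in the gas phase less 3.2 kcal/mol stands for the one in the conductor-like model of acetonitrile, the margin being 1.2 kcal/mol (so far does the span reach from its median); the margin speaks of the shift alone and leaves open whether the continuum model is right. With this step's own numbers the rule reads 34.9 kcal/mol less 3.2 kcal/mol, or 31.7 kcal/mol, and the calculation in the conductor-like model of acetonitrile has 32.0 kcal/mol, a distance of 0.3 kcal/mol, inside the margin; without the 3.2 kcal/mol of the rule the gap is 2.9 kcal/mol.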